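`[Pd+:1](<-[P:2](C1CCCCC1)(C1CCCCC1)C1CCCCC1)(<-[OH:3][B-:4](O)([c:5]1ccc(cc1)F)O)[c:6]1cc(-c2ccc(nc2C)C)cc2ccc(nc12)O`

Two aryl groups meet in this step. I find a fluorophenyl ring on B4, held through C5, and a quinoline ring system on Pd1, held through C6. Here they are: `[Pd+:1](<-[P:2](C1CCCCC1)(C1CCCCC1)C1CCCCC1)(<-[OH:3][B-:4](O)([c:5]1ccc(cc1)F)O)[c:6]1cc(-c2ccc(nc2C)C)cc2ccc(nc12)O>>[Pd:1]([c:6]1c2nc(O)ccc2cc(-c2c(C)nc(cc2)C)c1)(<-[OH:3][B:4](O)O)(<-[P:2](C1CCCCC1)(C1CCCCC1)C1CCCCC1)[c:5]1ccc(cc1)F`. The fluorine sits across the ring from C5. The quinoline carries a hydroxy group beside its ring nitrogen, and its carbocyclic ring carries a pyridine ring with two methyl groups. C6 sits beside the fusion carbon that holds the ring nitrogen.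

Both geometries and energies were taken from the neural network potential OrbMol v2.

Now I read the rest of the metal's surroundings. Pd1 carries a positive charge in the drawing, and B4 a negative one. Pd1 has three drawn partners: C6, P2 and O3. The arrows tell me that P2 and O3 each give both electrons. P2 belongs to tricyclohexylphosphine. Its three cyclohexyl rings hang on P2. O3 is a hydroxy oxygen on B4, and B4 holds two further hydroxy groups. In the end drawing the charges are gone, and O3 still links B4 to Pd1.

Which group travels? What happens here is an aryl transfer from boron to palladium (a transmetalation). The fluorophenyl ring is the traveller. Pd1-C5 forms and C5-B4 breaks. Only this step of the coupling was computed, starting from the bound boronate.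

The drawing leaves the geometry open. Is the travelling carbon already near the metal at the outset? At the start C5 is bound to B4 and already reaches the fourth site on Pd1. How does it cross? Pd1-C5 moves from 2.37 Å through 2.15 Å in the transition state to 2.03 Å. C5-B4 runs from 1.65 Å at the start to 2.01 Å in the transition state. How are the partners arranged on Pd1 during the crossing? At the transition state C5 stands opposite P2, and O3 opposite C6. Does the phosphine feel the change? Pd1-P2 runs from 2.27 Å at the start to 2.32 Å in the transition structure and to 2.40 Å at the end. And the bridging oxygen? At the start Pd1-O3 is 2.14 Å, at the saddle point 2.17 Å. What about the quinoline carbon on the metal? Pd1-C6 stays at 1.98 Å throughout. The potential approximates ωB97M-V in def2-TZVPD. What becomes of the shape at boron? At the start the sum of the three oxygen-boron-oxygen angles at B4 is 329°, at the saddle point 342°, at the end 360°.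

One question is left: what does the crossing cost? Energies are gas-phase electronic energy, measured from the starting minimum. The path takes a climb of 13.4 kcal/mol to the saddle point. The barrier is that of a single initial conformer. The end lies at 0.7 kcal/mol against the start, which counts as level.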